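`FC(F)(F)[C:4](=[CH:10]/[CH:11]=[CH2:1])/[CH:6]=[CH:3]\[CH3:9]`

I start with what can be read off the drawing. The molecule is a chain of seven carbons, C9, C3, C6, C4, C10, C11 and C1, with double bonds at C3-C6, C4-C10 and C11-C1. C9 at one end is a methyl group, and C1 at the other end is a methylene end. The trifluoromethyl group sits on C4, the middle carbon of the chain, with C6 and C3 on one side and C10 and C11 on the other.

In this step a hydrogen, H9, travels from one end of the chain to the other. The H9-C1 bond forms and the H9-C9 bond breaks. C9-C3 rises to a double bond, as do C6-C4 and C10-C11. C3-C6 drops to a single bond, as do C4-C10 and C11-C1. The carbon skeleton stays as drawn.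

The saddle point of this step and the minima on both sides were optimised at B3LYP-D3(BJ)/def2-SVP. Every other level here is a single point on those structures. Two questions are open. How high is the barrier to this hydrogen move? And how far does that number differ from level to level?

The level is B3LYP-D3(BJ)/def2-SVP in the gas phase and the energies are given in electronic energy, unless something else is named; a barrier is counted from the reactant at its lowest located minimum. For the move of H9 from C9 to C1, the calculation finds a 21.1 kcal/mol barrier in electronic energy above the reactant at its lowest located minimum at B3LYP-D3(BJ)/def2-SVP in the gas phase. The next single point returns a 26.4 kcal/mol barrier in electronic energy above the reactant at its lowest located minimum at M06-2X/6-311+G(d,p)//B3LYP-D3(BJ)/def2-SVP in the gas phase. The remaining single point comes out with a 24.4 kcal/mol barrier in electronic energy above the reactant at its lowest located minimum at ωB97X-D/def2-SVP//B3LYP-D3(BJ)/def2-SVP in the gas phase.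

Now the energy between the two sides. Reactant `C=C/C=C(\C=C/C)C(F)(F)F` and product `C=C/C=C(\C=C/C)C(F)(F)F` are written identically, and the methyl end and the methylene end have simply traded places. The optimisation level itself has a 0.0 kcal/mol reaction energy in electronic energy between the separate, relaxed molecules of the two sides at B3LYP-D3(BJ)/def2-SVP in the gas phase. The next single point returns a 0.0 kcal/mol reaction energy in electronic energy between the separate, relaxed molecules of the two sides at M06-2X/6-311+G(d,p)//B3LYP-D3(BJ)/def2-SVP in the gas phase. The remaining one comes out with a 0.0 kcal/mol reaction energy in electronic energy between the separate, relaxed molecules of the two sides at ωB97X-D/def2-SVP//B3LYP-D3(BJ)/def2-SVP in the gas phase.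

What remains is the distance of each single-point barrier from the barrier of the optimisation level. In electronic energy in the gas phase, the change from B3LYP-D3(BJ)/def2-SVP to M06-2X/6-311+G(d,p)//B3LYP-D3(BJ)/def2-SVP raises the barrier, counted from the reactant at its lowest located minimum, by 5.2 kcal/mol. One more single point is left to set beside the optimisation level. In electronic energy in the gas phase, the change from B3LYP-D3(BJ)/def2-SVP to ωB97X-D/def2-SVP//B3LYP-D3(BJ)/def2-SVP raises the barrier, counted from the reactant at its lowest located minimum, by 3.3 kcal/mol.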